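Start with what sits on the reacting atoms in `Fc1ccc(C[C:6]#[CH:1])cc1.C[S:7][OH:3]>>C[S@@:7]([C:6](Cc1ccc(F)cc1)=[CH2:1])=[O:3]`. On the left you have a terminal alkyne: C1 carries one hydrogen, and C6 carries a methylene group that leads on to a fluorophenyl ring. In the partner, S7 bears a methyl group and O3, and O3 bears H3. Which carbon takes which atom? Read the right-hand side and you see S7 on C6, the inner carbon, and the former H3 on C1, the terminal one. So two bonds form, C6-S7 and C1-H3, and one breaks, O3-H3. C1-C6, drawn as a triple bond on the left, stands as a double bond on the right, with C1 now a methylene end, and S7-O3 goes from a single to a double bond. S7 ends with three neighbours: the methyl carbon, C6 and O3. As drawn, from left to right, this step is a syn addition of a sulfenic acid to an alkyne over five centres, giving the vinyl sulfoxide.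

The saddle point of this step and the minima on both sides were optimised at B3LYP-D3(BJ)/def2-SVP, and you get the other levels as single points on those geometries. What is open? How high is the barrier at each level, and what does going from the level of the optimisation to each of the others do to it? And what is the energy of the whole step? Unless the sentence names something else, read every energy as electronic energy at B3LYP-D3(BJ)/def2-SVP in the gas phase and every barrier as measured from the separated molecules.

Take the shifts before the barriers, one level after the other. For the first single point, going from B3LYP-D3(BJ)/def2-SVP to M06-2X/def2-TZVP//B3LYP-D3(BJ)/def2-SVP, in electronic energy in the gas phase, raises the barrier, counted from the separated molecules, by 6.6 kcal/mol. For the second, going from B3LYP-D3(BJ)/def2-SVP to ωB97X-D/6-311+G(d,p)//B3LYP-D3(BJ)/def2-SVP, in electronic energy in the gas phase, raises the barrier, counted from the separated molecules, by 8.6 kcal/mol. Now the barriers themselves, in the same order, with the level of the optimisation in front: on the geometries optimised at B3LYP-D3(BJ)/def2-SVP, the saddle point's and those of the minima on both sides, the barrier in electronic energy above the separated molecules in the gas phase comes to 3.7 kcal/mol at B3LYP-D3(BJ)/def2-SVP, 10.3 kcal/mol at M06-2X/def2-TZVP and 12.3 kcal/mol at ωB97X-D/6-311+G(d,p).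

Where does the product lie relative to the reactants? The calculation gives a reaction energy that comes to -29.6 kcal/mol between the separate, relaxed molecules of the two sides, in electronic energy at B3LYP-D3(BJ)/def2-SVP in the gas phase. The first single point brings a reaction energy that comes to -29.7 kcal/mol between the separate, relaxed molecules of the two sides, in electronic energy at M06-2X/def2-TZVP//B3LYP-D3(BJ)/def2-SVP in the gas phase. The second single point has a reaction energy that comes to -26.1 kcal/mol between the separate, relaxed molecules of the two sides, in electronic energy at ωB97X-D/6-311+G(d,p)//B3LYP-D3(BJ)/def2-SVP in the gas phase.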